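Let us take this step together: `O=C[C:7]1=[CH:1][C:4](=O)[CH2:2]1>>O=C[C:7]([CH:1]=[C:4]=O)=[CH2:2]`. Begin on the left and read off what is attached to the reacting atoms. You see a four-membered ring made of C7, C1, C4 and C2. C4 is a ring carbonyl carbon, so it carries a doubly bonded oxygen. C7 carries a formyl group outside the ring. C1 bears one hydrogen, and C2 is a methylene carbon bonded to both C4 and C7. The ring double bond joins C7 and C1. Take C4-C2 next: one end is the carbonyl carbon, and the other end is the methylene carbon, a neighbour of C7 with its formyl group.

Now go to the right-hand side. The ring has gone: C4-C2 breaks. C4-C1 rises to a double bond, and C4 keeps its oxygen as part of the ketene unit. C7-C2 rises to a double bond, leaving C2 as a methylene end. C1-C7 drops to a single bond. The formyl group stays on C7 in both structures.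

The step drawn here, read from left to right, is an electrocyclic ring opening of a cyclobutenone to a vinylketene.

You need two ground rules for walking along the path. The bond orders are of Wiberg's kind, in the IAO basis and the charges are IAO charges. Here the level is B3LYP-D3(BJ)/def2-SVP in the gas phase, energies are told in electronic energy and a barrier is measured from the minimum at the reactant end of the path, save where something else is named.

Now walk the path from the reactant end, and keep your eye on C4-C2, the bond that breaks. In the calculation, 1% of the way along the stretch of the path in which the bonds change, the electronic energy at B3LYP-D3(BJ)/def2-SVP in the gas phase lies 6.4 kcal/mol above the minimum at the reactant end of the path; C4-C2 measures 1.66 Å (bond order 0.88).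

Where does the transition state lie? 53% of the stretch of the path in which the bonds change lies before the transition state.

How far has the breaking bond come by then? Early or late is judged here by the bond order: the breaking bond has come 53% of its way at the transition state (early under 40%, late over 60%), which makes it central; the place on the way, in per cent of the stretch, is a second measure.

And how high is the barrier? The calculation gives a 23.8 kcal/mol barrier at B3LYP-D3(BJ)/def2-SVP in the gas phase, in electronic energy, above the minimum at the reactant end of the path. Beside it stands a 26.5 kcal/mol barrier at ωB97M-V/def2-TZVP//B3LYP-D3(BJ)/def2-SVP in the gas phase, in electronic energy, above the minimum at the reactant end of the path.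

Now stay at that place on the path and look at C4-C2 once more. There, 53% of the way along the stretch of the path in which the bonds change, the electronic energy at B3LYP-D3(BJ)/def2-SVP in the gas phase lies 23.8 kcal/mol above the minimum at the reactant end of the path; C4-C2 measures 2.08 Å (bond order 0.46). At 53% of that stretch the path is not yet at its end: the energy there lies 34.8 kcal/mol above the minimum at the product end of the path. The calculation puts the whole step at a -11.0 kcal/mol reaction energy at B3LYP-D3(BJ)/def2-SVP in the gas phase, in electronic energy, between the minima at the two ends of the path.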